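What barrier does the step below have, and what lengths do its two changing bonds reach at the transition state? The forecaster could see the step as drawn, `c1(Cl)cc2c(cc1Cl)n([c:5]([Cl:4])n2)[C@H]1O[C@@H](CCl)[C@@H](OC(=O)C)[C@H]1OC(C)=O.c1c[n-:1]cc1>>c1cc[n:1](-[c:5]2nc3cc(c(cc3n2[C@H]2O[C@@H](CCl)[C@@H](OC(=O)C)[C@H]2OC(=O)C)Cl)Cl)c1.[Cl-:4]`, along with the bonds that change, and it saw no number of the calculation. In the substrate C5 stands between the two nitrogens of the fused ring and bears Cl4, and the acetylated sugar is attached to one of those nitrogens. In the pyrrolide N1 carries the negative charge. C5-N1 forms and C5-Cl4 breaks. The drawing shows an attack by an anionic nucleophile at a halogen-bearing aromatic carbon.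

The forecaster reasoned that the pyridine-like ring nitrogen could accept negative charge and that C5 should be a good electrophile. It thought the two chlorines on the benzo ring and the acetylated sugar should help to carry that charge. The forecaster judged the pyrrolide to be a soft, weak nucleophile and the ring to be only moderately activated. It expected a clearly exothermic step, since chloride should be the more stable anion in the gas phase, and it reasoned that this should keep the barrier down. It expected some energy cost from the incoming ring coming close to the glycosyl group. The forecaster expected a transition state resembling the addition adduct, with C5 pyramidalised, C5-N1 close to formed and C5-Cl4 clearly stretched.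

Both geometries and energies rest on the neural network potential OrbMol v2. Barriers count from the two partners' complex, in gas-phase electronic energy.

Now the height of the step. The computation yields a 15.4 kcal/mol barrier. The blind guess of 14.0 kcal/mol for the barrier came out 1.4 kcal/mol too low. The step as a whole has a -34.8 kcal/mol reaction energy between the minima at either end, with the products still together as one complex. The barrier counts from one conformer and arrangement of the partners, and a lower one may exist.

Next come the two changing bonds. GFN2-xTB yielded the Wiberg bond orders and the charges. The saddle point shows a bond order of 0.31 for C5-N1 in the transition structure beside a bond order of 0.94 for C5-Cl4. Its optimised geometry has C5-N1 measuring 2.13 Å at the transition state. The forecast of 1.87 Å for C5-N1 proved 0.26 Å too short. The product has C5-N1 measuring 1.39 Å at the path's product end. On the breaking bond, the reactant has C5-Cl4 at 1.70 Å at the start of the path, and the saddle point has C5-Cl4 at 1.75 Å at the transition state. The forecast of 2.13 Å for C5-Cl4 was 0.38 Å too long. The potential approximates ωB97M-V with def2-TZVPD. The energy of the saddle point was lowered by three tenths of a kcal/mol, to match DFT on like steps.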